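Question: which bonds change in `COC[C:3](=[CH2:5])[CH2:4][N+:6](C)(C)[O-:9]>>COC[C:3]([CH2:5][O:9][N:6](C)C)=[CH2:4]`, and what do two kinds of calculation give for the barrier of this step? Answer: C5-O9 has to be made and C4-N6 has to be broken. The step drawn here, read from left to right, is a [2,3]-Meisenheimer rearrangement of an allylic amine oxide. The reactant `[CH2:5]=[C:3](COC)[CH2:4][N+:6](C)(C)[O-:9]` is a neutral molecule with two formal charges: N6 carries the positive charge and O9, bonded to it, carries the negative one. Four groups surround N6: two methyl groups, O9 and the methylene carbon C4. C4 is joined to C3, the inner carbon of a terminal alkene whose outer end is the methylene carbon C5. C3 also bears a methoxymethyl group. The atoms to be joined, O9 and C5, are linked in the reactant by the chain through N6, C4 and C3. In the same step, C3-C4 rises to a double bond and C5-C3 drops to a single bond. In the product `[CH2:4]=[C:3](COC)[CH2:5][O:9][N:6](C)C`, C5 bears O9, C4 is the new methylene end of the alkene, and N6 is a neutral nitrogen carrying O9 and two methyl groups. On geometries from B3LYP-D3(BJ)/def2-SVP throughout: electronic energies in the gas phase, with barriers from the reactant at its lowest located minimum. This step's barrier reads 14.7 kcal/mol at B3LYP-D3(BJ)/def2-SVP and 17.1 kcal/mol at B3LYP-D3(BJ)/def2-TZVP, a move by +2.4 kcal/mol. The class's own record, 33 steps computed alike: a median move of +2.4 kcal/mol, eight of ten from +1.1 kcal/mol to +3.2 kcal/mol: this step lies inside that span. For a next step computed alike expect the barrier at B3LYP-D3(BJ)/def2-TZVP within 1.3 kcal/mol of its barrier at B3LYP-D3(BJ)/def2-SVP plus the class's median: eight of ten or more of the counted steps lay inside. Left as it stands, this step's 14.7 kcal/mol at B3LYP-D3(BJ)/def2-SVP lies 2.4 kcal/mol from its barrier at B3LYP-D3(BJ)/def2-TZVP; the class's median added gives a sum of 17.1 kcal/mol, 0.0 kcal/mol away: within the allowance. This step is one of the 33 steps counted. On the same geometries the more reliable ωB97M-V/def2-TZVP gives this step a barrier of 25.3 kcal/mol.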